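Look for the bonds that have to be made and broken in `C[SiH:7](C)[O:6]/[CH:9]=[CH:8]\[CH:5]=[N:3]\CC#N>>C[SiH:7](C)[N:3](CC#N)/[CH:5]=[CH:8]\[CH:9]=[O:6]`. As drawn, from left to right, this step is a 1,5-shift of a silyl group from oxygen to nitrogen. What surrounds the reacting atoms in the reactant `C[SiH:7](C)[O:6]/[CH:9]=[CH:8]\[CH:5]=[N:3]\CC#N`? Si7 carries two methyl groups and a hydrogen, and its fourth bond runs to O6. O6 stands on C9, which has a hydrogen and is double-bonded to C8. C8 is joined by a single bond to C5, and C5 is double-bonded to N3. And what does N3 carry? A cyanomethyl group, a methylene end joined to a cyano group. Which bonds change, then? N3-Si7 forms and O6-Si7 breaks. Along the chain, N3-C5 drops to a single bond, C5-C8 rises to a double bond, C8-C9 drops to a single bond, and C9-O6 rises to a double bond. In the product `C[SiH:7](C)[N:3](/[CH:5]=[CH:8]\[CH:9]=[O:6])CC#N`, N3 bears Si7, C5 and the cyanomethyl group, and O6 is the oxygen of an aldehyde group at C9. Barriers from the reactant at its lowest located minimum, in electronic energy, in the gas phase, on geometries optimised at B3LYP-D3(BJ)/def2-SVP. This step's barrier reads 5.7 kcal/mol at B3LYP/def2-SVP and 4.6 kcal/mol at B3LYP-D3(BJ)/def2-SVP, a move by -1.1 kcal/mol. Computed alike, 38 steps of its class show a median move of -1.7 kcal/mol; eight of ten are found in the span from -4.1 kcal/mol to -1.0 kcal/mol: this step lies inside that span. The allowance is larger than the size of the class's median move, -1.7 kcal/mol, and carries more weight; what carries over to a next step computed alike is the barrier at B3LYP/def2-SVP plus the class's median, with an allowance of 2.4 kcal/mol, as an estimate of the barrier at B3LYP-D3(BJ)/def2-SVP: no fewer than eight of ten counted steps lay within the allowance. Left as they are, this step's two barriers are 1.1 kcal/mol apart; counting the median in, the sum is 4.0 kcal/mol, the distance 0.6 kcal/mol: within the allowance. This step is one of the 38 steps counted.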